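Notes to self on this step: `C1(O[C:7]([c:9]2ccccc2)CC(=C1Sc1ccccc1Cl)O)=O.c1ccc(S([CH:6]=[CH2:3])(=O)=O)cc1>>c1(ccccc1Cl)SC1=C(O)C[C@@:7]([CH2:3][CH:6]S(=O)(=O)c2ccccc2)([c:9]2ccccc2)OC1=O`.

The forecaster reasoned that the substrate carries a carbon radical at C7 and that this radical would attack C3, the terminal carbon of the phenyl vinyl sulfone. It reasoned that this would build a quaternary centre at C7 and leave a new radical at C6 next to the sulfonyl group. The forecaster judged C7 to be a strongly stabilised radical, with its unpaired electron spread into the phenyl ring through C9 and some further donation from the ring oxygen. The forecaster pictured that radical as fairly nucleophilic and the vinyl sulfone as electron-poor, and it reasoned that polar effects should help the transition state. Attack at the unsubstituted terminal carbon should also be the easiest approach. Two costs were expected to oppose all this. The benzylic stabilisation should be largely lost on forming the bond, and the sulfonyl group should stabilise the product radical only modestly. The forecaster assumed a further cost in pyramidalising the fully substituted C7. The forecaster expected an electronic barrier from these factors, and it argued that tightening of soft intermolecular modes at the transition state should add to it in free energy. The forecaster reasoned that a stabilised radical and a moderately exothermic step should put the transition state somewhat later than for a reactive alkyl radical, with the forming C7-C3 bond staying long.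

Back to the drawing. The substrate is a six-membered lactone that also bears a hydroxyl group and a sulfur-linked chlorophenyl ring. As drawn, one bond forms, C7-C3, and none breaks. In kind, the step is an attack of a carbon radical on an alkene that carries an acceptor group.

The neural network potential OrbMol v2 gave coordinates and energies. The measure is gas-phase free energy (1 atm, 298 K, low modes treated after Grimme), from the partners' complex.

Take the new bond. The saddle point shows C7-C3 measuring 2.15 Å in the transition structure. The guess of 2.25 Å for C7-C3 was 0.10 Å too long. The product has C7-C3 of length 1.57 Å at the end of the path.

Next, the alkene. C3-C6 is drawn double in the phenyl vinyl sulfone, and it becomes single in the product. The optimised structures give C3-C6 of length 1.32 Å at the reactant end, a C3-C6 distance of 1.37 Å at the transition state and a C3-C6 distance of 1.49 Å at the product end of the path.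

The other bond to check is C7-C9, drawn single in both the substrate and the product. Computed, it comes out with C7-C9 at 1.41 Å at the path's start, a C7-C9 distance of 1.46 Å at the saddle point and a C7-C9 distance of 1.52 Å at the path's product end.

Now the energetics. This step has a reaction energy of -4.9 kcal/mol from the first minimum to the last. For the height of the transition state there is a barrier that comes to 12.3 kcal/mol. The blind guess of 12.0 kcal/mol for the barrier ended up 0.3 kcal/mol too low. The barrier starts from one arrangement and conformer of the partners, and a lower one is not ruled out. The potential approximates ωB97M-V in def2-TZVPD.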